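Start with what is drawn, and trust nothing else yet. The first molecule is `C/[C:9](c1cccc(Cl)c1)=[S+:7]\[O-:5]`: C9 bears a methyl group and a chlorophenyl ring, and it is double-bonded to S7, which carries O5. The second is `FC(F)(F)[C:8]#[CH:6]`: C8 carries the trifluoromethyl group, and C6 carries only its hydrogen. C8 and C6 are joined by a triple bond.

What can differ between two ways of joining these molecules? Only the pairing of the ends. One way is the substituted carbon at carbon path, `C/[C:9](c1cccc(Cl)c1)=[S+:7]\[O-:5].FC(F)(F)[C:8]#[CH:6]>>C[C@:9]1(c2cccc(Cl)c2)[S:7][O:5][CH:6]=[C:8]1C(F)(F)F`, where C9-C8 and O5-C6 form. The other is the substituted carbon at oxygen path, `C/[C:9](c1cccc(Cl)c1)=[S+:7]\[O-:5].FC(F)(F)[C:8]#[CH:6]>>C[C@:9]1(c2cccc(Cl)c2)[S:7][O:5][C:8](C(F)(F)F)=[CH:6]1`, where C9-C6 and O5-C8 form. On either path, two new bonds form, C9-S7 drops to a single bond and the triple bond between C6 and C8 drops to a double bond. The reacting atoms form a ring of five atoms at each transition state.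

Which pairing should come first, judging from the structures alone? The forecaster reasoned that C6 would be the alkyne carbon best able to accept electron density, being remote from the trifluoromethyl group. The forecaster judged that C9 would be the softer and more nucleophilic terminus, but was probably mistaken about the nucleophilic end, which in a sulfine like this one is usually the oxygen. Next the forecaster thought that C9 would meet the bare C6 more readily than the substituted C8. The forecaster expected that the substituted carbon at oxygen path would have the lower barrier and that the gap would be clear.

The level is ωB97M-V/def2-TZVP//B3LYP-D3(BJ)/def2-SVP in the gas phase and the energies are given in electronic energy, unless something else is named; a barrier is counted from the separated molecules. The blind forecast that the substituted carbon at oxygen path would have the lower barrier does not hold: the barrier in electronic energy above the separated molecules at ωB97M-V/def2-TZVP//B3LYP-D3(BJ)/def2-SVP in the gas phase on the substituted carbon at carbon path, 17.4 kcal/mol, is lower than that on the substituted carbon at oxygen path, 19.5 kcal/mol. On the size of the separation, the blind forecast of 2.5 kcal/mol for the gap by which the substituted carbon at oxygen path would lie below the other, both barriers taken in electronic energy above the separated molecules at ωB97M-V/def2-TZVP//B3LYP-D3(BJ)/def2-SVP in the gas phase, came out 4.6 kcal/mol too large.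

What has to be known now is how the two paths stand. In the calculation, the substituted carbon at carbon path is favoured over the substituted carbon at oxygen path, of the paths computed. Put as one figure, the barrier in electronic energy above the separated molecules at ωB97M-V/def2-TZVP//B3LYP-D3(BJ)/def2-SVP in the gas phase of the substituted carbon at oxygen path lies 2.1 kcal/mol above that of the substituted carbon at carbon path.

Two barriers alone say nothing about what happens at the saddle points, and that has to be asked separately. Any talk of bonds and charges there needs its terms: bond orders are Wiberg bond orders in the IAO basis and charges are IAO charges, at B3LYP-D3(BJ)/def2-SVP. How far along the reaction coordinate do the two saddle points stand? The transition state is early in both paths. How do the two paths compare in overall progress? The two paths are about the same in the mean share of their change in bond order that the two forming bonds have made, the charge on C9 and the charge on O5, all at the transition state.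

What, then, is left to tell them apart? One question is how evenly the two new bonds are made on each path. The synchronicity at the transition state of the substituted carbon at oxygen path, 0.94, is larger than that at the transition state of the substituted carbon at carbon path, 0.88.

Another question is how charge is shared between the two alkyne carbons at each saddle point. On the substituted carbon at carbon path, the optimised structure has a charge of -0.19 e on C8 at the transition state of the substituted carbon at carbon path beside a charge of -0.06 e on C6. On the substituted carbon at oxygen path, the computed structure has a charge of -0.22 e on C6 at the transition state of the substituted carbon at oxygen path beside a charge of -0.02 e on C8.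

What about the two products, `C[C@]1(c2cccc(Cl)c2)SOC=C1C(F)(F)F` and `C[C@@]1(c2cccc(Cl)c2)C=C(C(F)(F)F)OS1`? The reaction energy in electronic energy between the separate, relaxed molecules of the two sides at ωB97M-V/def2-TZVP//B3LYP-D3(BJ)/def2-SVP in the gas phase on the substituted carbon at oxygen path, -52.0 kcal/mol, is higher than that on the substituted carbon at carbon path, -54.4 kcal/mol.

One check remains, and a sceptic should not skip it: the barriers taken at the level of the geometries themselves. The barrier in electronic energy above the separated molecules at B3LYP-D3(BJ)/def2-SVP in the gas phase on the substituted carbon at carbon path, 6.8 kcal/mol, is lower than that on the substituted carbon at oxygen path, 10.5 kcal/mol.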